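Chlorine stands on the carbon of one molecule, and a methyl group on the nitrogen of the other: `Cl[C:2]#[N+:1][O-:7].C/[N:5]=[CH:6]/CC(F)(F)F>>C[N:5]1[C:2](Cl)=[N:1][O:7][C@@H:6]1CC(F)(F)F`. As drawn, from left to right, this step is a 1,3-dipolar cycloaddition of a nitrile oxide to an imine.

What is the nitrile oxide? Its formula `[O-:7][N+:1]#[C:2]Cl` is a chain of four atoms: chlorine, C2, N1, O7. C2 and N1 share a triple bond. N1 carries a formal positive charge and O7 a formal negative charge. Chlorine is the only group on C2, and O7 is bonded to N1 alone.

What is the imine? In `C/[N:5]=[CH:6]/CC(F)(F)F`, N5 and C6 share a double bond. N5 bears the methyl group. C6 bears one hydrogen and a methylene carbon, and that methylene carbon carries the trifluoromethyl group, which places the three fluorines two carbons out from C6.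

Which way round do the two molecules join? The ends of the nitrile oxide are C2 and O7, and the imine offers N5 and C6. Carbon C2 joins nitrogen N5, and oxygen O7 joins carbon C6. Two bonds form: C2-N5 and O7-C6.

What becomes of the multiple bonds? The triple bond C2-N1 becomes a double bond, and N5-C6 drops to a single bond.

What is new in the product? The structure `C[N:5]1[C:2](Cl)=[N:1][O:7][C@@H:6]1CC(F)(F)F` is neutral, with the formal charges of N1 and O7 gone, and it holds a five-membered ring of O7, N1, C2, N5 and C6. C2 keeps its chlorine and now bears N5 as well. C6 is now a stereocentre, bearing O7, N5, its hydrogen and the fluorinated side chain.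

Electronic energies in the gas phase, barriers from the separated molecules; both levels on geometries from B3LYP-D3(BJ)/def2-SVP. -2.5 kcal/mol: by so much this step's barrier moves from M06-2X/def2-TZVP, 10.1 kcal/mol, to ωB97M-V/def2-TZVP, 7.6 kcal/mol. The 57 steps of its class computed alike show -2.5 kcal/mol in the median for that change, eight of ten between -3.3 kcal/mol and -1.6 kcal/mol: this step lies inside that span. Add the class's median to a barrier at M06-2X/def2-TZVP: in eight of ten or more of these steps the sum lay within 0.9 kcal/mol of the barrier at ωB97M-V/def2-TZVP; on a next step of the class allow for as much. For this step the sum is 7.6 kcal/mol and the barrier at ωB97M-V/def2-TZVP 7.6 kcal/mol: 0.0 kcal/mol apart, within the allowance; with nothing added the two barriers lie 2.5 kcal/mol apart; this step is itself among the 57 steps counted.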